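I start with the drawing, `C[B:4](C)[C@H:8]1[CH:9]=[CH:5][CH:3]=[C:7]1F`. It is a five-membered ring. C8 is the one saturated ring carbon, and it carries the dimethylboryl group and a hydrogen. Its two ring neighbours differ. C9 carries a hydrogen. C7 carries the fluorine, the group that names the two paths. As drawn, C9-C5 and C3-C7 are the double bonds of the diene.

Boron has to leave C8. B4-C8 breaks on both paths. Where does boron land?

One way is the shift away from the group, `C[B:4](C)[C@H:8]1[CH:9]=[CH:5][CH:3]=[C:7]1F>>C[B:4](C)[C@@H:9]1[CH:8]=[C:7](F)[CH:3]=[CH:5]1`. B4-C9 forms. C8-C7 and C5-C3 each rise to a double bond. C9-C5 and C3-C7 each drop to a single bond. C9 ends up as the saturated ring carbon, holding boron and its hydrogen, and C7 stays a doubly bonded ring carbon with its fluorine.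

The other way is the shift onto the substituted carbon, `C[B:4](C)[C@@H:8]1[CH:9]=[CH:5][CH:3]=[C:7]1F>>C[B:4](C)[C@:7]1(F)[CH:8]=[CH:9][CH:5]=[CH:3]1`. The reactant is drawn here as the mirror image of the one above, but either enantiomer can take either path. B4-C7 forms. C8-C9 and C3-C5 each rise to a double bond. C7-C3 and C5-C9 each drop to a single bond. C7 ends up saturated, holding boron and fluorine on the same carbon. The ring stays five-membered on both sides.

What would one expect from the structures alone? One would expect the fluorine to stay on a diene carbon throughout the shift away from the group. The forecaster reasoned that this transition state should be essentially that of the parent system. The forecaster argued that the other shift would turn C7 from a planar diene carbon into a tetrahedral one. That change should cost the conjugation of the fluorine lone pairs with the double bonds. The forecaster expected repulsion between those filled orbitals and the negative charge developing at the receiving carbon. The forecaster expected that the shift away from the fluorinated carbon would have the lower barrier. The forecaster guessed a size for the gap too.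

Barriers are counted from the reactant at its lowest located minimum; unless something else is named they are given in electronic energy, in the gas phase, at ωB97M-V/def2-TZVP//B3LYP-D3(BJ)/def2-SVP. On the ordering of the two barriers, the blind forecast that the shift away from the group path would have the lower barrier holds: the barrier in electronic energy above the reactant at its lowest located minimum at ωB97M-V/def2-TZVP//B3LYP-D3(BJ)/def2-SVP in the gas phase on the shift away from the group path, 3.1 kcal/mol, is lower than that on the shift onto the substituted carbon path, 11.4 kcal/mol. The blind forecast of 2.5 kcal/mol for the gap by which the shift away from the group path would lie below the other, both barriers taken in electronic energy above the reactant at its lowest located minimum at ωB97M-V/def2-TZVP//B3LYP-D3(BJ)/def2-SVP in the gas phase, came out 5.8 kcal/mol too small. The shift away from the group path is favoured over the shift onto the substituted carbon path, of the paths computed: the barrier in electronic energy above the reactant at its lowest located minimum at ωB97M-V/def2-TZVP//B3LYP-D3(BJ)/def2-SVP in the gas phase of the shift away from the group path lies 8.3 kcal/mol below that of the shift onto the substituted carbon path. A second look at the same pair: the barrier in electronic energy above the reactant at its lowest located minimum at B3LYP-D3(BJ)/def2-SVP in the gas phase on the shift onto the substituted carbon path, 11.6 kcal/mol, is higher than that on the shift away from the group path, 3.5 kcal/mol.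

Now the two sides of each reaction. The reaction energy in electronic energy between the separate, relaxed molecules of the two sides at ωB97M-V/def2-TZVP//B3LYP-D3(BJ)/def2-SVP in the gas phase on the shift onto the substituted carbon path, 6.0 kcal/mol, is higher than that on the shift away from the group path, -0.1 kcal/mol.

Next I walk to each saddle point. The bond orders are of Wiberg's kind, in the IAO basis, at B3LYP-D3(BJ)/def2-SVP. On the shift away from the group I find B4-C9 at 1.79 Å and B4-C8 at 1.76 Å at the transition state of the shift away from the group path. On average the two forming and breaking bonds stand at 49% of their change in bond order. I note a synchronicity of 0.88 at the transition state of the shift away from the group path.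

Now the shift onto the substituted carbon. There I find B4-C7 at 1.79 Å and B4-C8 at 1.86 Å at the transition state of the shift onto the substituted carbon path. On average the two forming and breaking bonds stand at 57% of their change in bond order. I note a synchronicity of 0.91 at the transition state of the shift onto the substituted carbon path.

Where do the two saddle points sit on their paths? The transition state is central in both paths. How even is each shift? The synchronicity at the transition state of the shift onto the substituted carbon path, 0.91, and that at the transition state of the shift away from the group path, 0.88, are about the same. How far has each come? The mean share of their change in bond order that the two forming and breaking bonds have made at the transition state of the shift away from the group path, 49%, is smaller than that at the transition state of the shift onto the substituted carbon path, 57%. And the one bond that both paths break? B4-C8 at the transition state of the shift away from the group path, 1.76 Å, is shorter than that bond at the transition state of the shift onto the substituted carbon path, 1.86 Å.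

Does the barrier go along with the B4-C8 distance at the transition state?

In this pair the lower barrier in electronic energy above the reactant at its lowest located minimum at ωB97M-V/def2-TZVP//B3LYP-D3(BJ)/def2-SVP in the gas phase goes with the shorter B4-C8 distance at the transition state.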